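The forecaster could see the drawn structures, the bonds that change, the level and the medium, and it could see no number of the calculation. We put the same drawing on the board: `C/[N:8]=[CH:7]\O.C[CH2:6][CH3:3]>>C[CH:6]=[CH2:3].C[NH:8][CH2:7]O`. Partner A is `C[CH2:6][CH3:3]`, which bears H3, C3, H6 and C6, and partner B is `C/[N:8]=[CH:7]\O`, which bears C7 and N8.

Let us read the drawing slowly. In partner B, N8 is joined to C7 by a double bond, N8 carries a methyl group and C7 carries a hydroxyl group. In partner A, C6 is the central carbon of the three-carbon chain and C3 is an end carbon; C6 bears H6 and C3 bears H3. Across the arrow, H6 moves from C6 to C7 and H3 moves from C3 to N8. So C6-H6 breaks and C3-H3 breaks, H6-C7 forms and H3-N8 forms, C6-C3 rises to a double bond and C7-N8 drops to a single bond. The six reacting atoms H3, C3, C6, H6, C7 and N8 form a ring at the transition state.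

The forecaster reasoned that the step would be uphill. It reasoned that taking the two hydrogens from the alkane would cost more than adding them to the carbon-nitrogen double bond would return. The forecaster reasoned that both carbon-hydrogen bonds would have to stretch before any new bonding paid them back. From this cost the forecaster judged a figure for the barrier. The forecaster reasoned that the uphill balance should push the transition state toward the product side. It expected the saddle point to be late. The forecaster pictured the breaking C6-H6 bond as already long at that point. It expected the forming H3-N8 bond to stand close to its final length.

Now we turn to the computed path. The path runs in one stage, and its saddle point has a single imaginary frequency of 1571i cm-1.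

We begin at the nitrogen end of the ring. The calculation has H3-N8 measuring 1.02 Å at the product end of the path and H3-N8 measuring 1.20 Å at the transition state. The forecast of 1.22 Å for H3-N8 was 0.02 Å too long, which counts as a hit.

Next we go to C6, where the computed path has C6-H6 measuring 1.10 Å at the reactant end of the path and C6-H6 measuring 1.34 Å at the transition state. The forecast of 1.48 Å for C6-H6 was 0.14 Å too long.

The other two bonds to hydrogen complete the ring, and the saddle point shows H6-C7 measuring 1.39 Å and C3-H3 measuring 1.48 Å.

For the next question we fix our terms: by bond order is meant the Wiberg bond order in the IAO basis, by charge the IAO charge, at B3LYP-D3(BJ)/def2-SVP. How far has each bond come at the saddle point? On the side of H3 the structure has an H3-N8 bond order of 0.56 at the transition state and a C3-H3 bond order of 0.36. On the side of H6 it has an H6-C7 bond order of 0.45 and a C6-H6 bond order of 0.49. The two bonds between heavy atoms show a C6-C3 bond order of 1.33 and a C7-N8 bond order of 1.29. Put as progress, H3-N8 has made 63% of its change in bond order, and C3-H3 has made 64% of its change in bond order. For the hydrogen on the other side, H6-C7 has made 47% of its change in bond order, and C6-H6 has made 48% of its change in bond order. At the transition state, H3-N8 is further along than H6-C7, and at the transition state, C3-H3 is further along than C6-H6. On average the four forming and breaking bonds stand at 55% of their change in bond order at the transition state, and the structure carries a synchronicity of 0.91 at the transition state. The blind forecast that the transition state would be late does not hold: the saddle point is central.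

Charge moves between the two molecules as well. Across the ring, partner A has given up 0.13 e of charge at the transition state, and partner B has taken up 0.13 e of charge at the transition state.

That leaves the energy of the climb. Barriers are counted from the complex of the two partners; unless something else is named they are given in electronic energy, in the gas phase, at ωB97M-V/def2-TZVP//B3LYP-D3(BJ)/def2-SVP. The two ends of the path come with a 13.5 kcal/mol reaction energy in electronic energy between the minima at the two ends of the path at ωB97M-V/def2-TZVP//B3LYP-D3(BJ)/def2-SVP in the gas phase. The first height on the board is a barrier in electronic energy above the complex of the two partners at B3LYP-D3(BJ)/def2-SVP in the gas phase that comes to 56.6 kcal/mol.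

We now split the saddle point into its two partners, and we write down the cost of distorting each and what they get back from each other. The 60.9 kcal/mol of electronic energy to distort partner A, the 17.0 kcal/mol of electronic energy to distort partner B and the electronic interaction energy of -25.5 kcal/mol between them add up to the barrier of 52.4 kcal/mol in electronic energy above the separated molecules at B3LYP-D3(BJ)/def2-SVP in the gas phase. Keep basis-set superposition in mind: with a double-zeta basis, partners that sit close use each other's basis functions, so the complex and the saddle point both come out a few kcal/mol too low relative to the separated molecules.

Two heights remain for the board, and the first of them is a barrier in electronic energy above the complex of the two partners at M06-2X/def2-TZVP//B3LYP-D3(BJ)/def2-SVP in the gas phase that comes to 62.3 kcal/mol. The last is a barrier in electronic energy above the complex of the two partners at ωB97M-V/def2-TZVP//B3LYP-D3(BJ)/def2-SVP in the gas phase that comes to 63.7 kcal/mol. The blind forecast of 52.0 kcal/mol for the barrier in electronic energy above the complex of the two partners at ωB97M-V/def2-TZVP//B3LYP-D3(BJ)/def2-SVP in the gas phase was 11.7 kcal/mol too low.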